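The bonds to be made in `FC(F)(F)[C:6]([CH:10]=[C:4]=[O:1])=[O:2].C[C:3]#[CH:7]>>C[c:3]1[o:2][c:6](C(F)(F)F)[cH:10][c:4](=[O:1])[cH:7]1` are O2-C3 and C4-C7, and no bond is lost outright. The step drawn here, read from left to right, is a [4+2] cycloaddition of an alpha-oxoketene with an alkyne to a 4H-pyran-4-one. On the left stands `FC(F)(F)[C:6]([CH:10]=[C:4]=[O:1])=[O:2]`, trifluoroacetyl ketene: C4 is its ketene carbon, and O2 is the oxygen of the ketone carbonyl at C6, the carbon that carries the trifluoromethyl group. Beside it stands `C[C:3]#[CH:7]`, propyne, whose triple bond C3-C7 has a methyl group on C3 and a hydrogen on C7. On the right stands `C[c:3]1[o:2][c:6](C(F)(F)F)[cH:10][c:4](=[O:1])[cH:7]1`, one molecule built on a six-membered ring of O2, C3, C7, C4, C10 and C6. The drawing pairs the methyl-bearing carbon C3 with the ketone oxygen O2, and the new bond O2-C3 makes O2 the ring oxygen. The hydrogen-bearing carbon C7 is paired with the ketene carbon C4 through the new bond C4-C7, and O1 is the carbonyl oxygen on C4 in the ring. Three further bonds of the ketene partner differ between the two sides. O2-C6 drops to a single bond. C10-C4 drops to a single bond. C6-C10 rises to a double bond. C3-C7 is a triple bond on the left and a double bond on the right. The methyl group on C3 and the trifluoromethyl group on C6 flank O2 in the product.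

The level is B3LYP-D3(BJ)/def2-SVP in the gas phase, for geometries and harmonic frequencies too; both reaction energies are taken between the separate, relaxed molecules of the two sides, the reactant side's energy being taken off the product side's; the class is one in which two molecules become one. This step's reaction energy: -64.0 kcal/mol in electronic energy, -58.4 kcal/mol with zero-point energy; the correction is +5.6 kcal/mol. Every vibration keeps some energy even at absolute zero, its zero-point energy; where two molecules join, part of their translation and rotation turns into new vibrations, which add to the product side's zero-point energy. Leaving the class aside and counting all 22,029 computed steps in which two molecules become one, none larger than 28 non-hydrogen atoms, the median of the corrections is +4.5 kcal/mol and four in five fall between +3.4 kcal/mol and +5.6 kcal/mol; without a class to go by, the estimate is the electronic reaction energy plus 4.5 kcal/mol, give or take 1.1 kcal/mol. That count is mostly of cycloadditions, though, and a whole class of any kind can lie outside its margin. Narrowed to this class (277 counted steps) the median correction is +5.6 kcal/mol and four in five fall between +5.1 kcal/mol and +6.2 kcal/mol; the step told here stands inside that range. For a further step of the class: add 5.6 kcal/mol to its electronic reaction energy to obtain the one with zero-point energy; margin 0.6 kcal/mol (how far that range reaches from its median); such a margin covers the correction alone and says nothing of how accurate either reaction energy is. For this step the coarser estimate is -59.5 kcal/mol, the computed value -58.4 kcal/mol: 1.1 kcal/mol away, inside the coarser rule's margin of 1.1 kcal/mol. With the class's median, -64.0 kcal/mol plus 5.6 kcal/mol, the estimate for this step, -58.4 kcal/mol, meets the computed value to the tenth; the nearer estimate is the class's.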